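`C1CC1[C:8]([CH:5]=[CH2:6])=[CH2:4].FC[CH:9]=[O:1]`

Question: how high is the barrier of the step below, and what does that one word stand for?

A cyclopropyl group sits on C8 of the diene `[CH2:6]=[CH:5][C:8](=[CH2:4])C1CC1`, next to the methylene end C4, and a fluoromethyl group sits on C9, the carbonyl carbon of `O=CCF`. The whole step is `C1CC1[C:8]([CH:5]=[CH2:6])=[CH2:4].FC[CH:9]=[O:1]>>FC[C@H:9]1[CH2:6][CH:5]=[C:8](C2CC2)[CH2:4][O:1]1`. C6-C9 and C4-O1 form, so a six-membered ring closes. C5-C8 rises to a double bond, while C6-C5, C8-C4 and C9-O1 drop to single bonds. The step drawn here, read from left to right, is a hetero-Diels-Alder reaction of a diene with a heterodienophile.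

The forecaster reasoned that the cyclopropyl group would act as a mild donor and that the fluoromethyl group would make C9 more electrophilic. It expected these two effects to lower the barrier against an unsubstituted aldehyde and diene. For the energy of reaction, the forecaster reasoned that two pi bonds would be traded for two single bonds, one of them a carbon-oxygen bond. It argued that the strong carbonyl pi bond would make the reaction give off less energy than an all-carbon case, but that it should still run clearly downhill.

Now the height of the saddle point. Unless something else is named, barriers are counted from the separated molecules and given in electronic energy, in the gas phase, at ωB97M-V/def2-TZVP//B3LYP-D3(BJ)/def2-SVP. The transition state computed for this step is the exo one; the endo one lies lower in energy. The calculation places the step at a 24.6 kcal/mol barrier at ωB97M-V/def2-TZVP//B3LYP-D3(BJ)/def2-SVP in the gas phase, in electronic energy, above the separated molecules. The blind forecast of 23.0 kcal/mol for the barrier in electronic energy above the separated molecules at ωB97M-V/def2-TZVP//B3LYP-D3(BJ)/def2-SVP in the gas phase turned out 1.6 kcal/mol too low, which counts as a hit.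

The bare number is only the start. The next correction brings a 26.9 kcal/mol barrier at ωB97M-V/def2-TZVP//B3LYP-D3(BJ)/def2-SVP in the gas phase, in electronic energy with zero-point energy, above the separated molecules. One term on stands a 25.9 kcal/mol barrier at ωB97M-V/def2-TZVP//B3LYP-D3(BJ)/def2-SVP in the gas phase, in enthalpy, above the separated molecules. The free energy of activation is the free energy of the saddle point minus that of the starting point, the quantity that enters the rate constant. Here the step has a 39.8 kcal/mol barrier at ωB97M-V/def2-TZVP//B3LYP-D3(BJ)/def2-SVP in the gas phase, in free energy (harmonic, 1 atm), above the separated molecules. A different handling of the vibrations gives a 40.5 kcal/mol barrier at ωB97M-V/def2-TZVP//B3LYP-D3(BJ)/def2-SVP in the gas phase, in free energy (low modes after Grimme, 1 atm), above the separated molecules. A change of standard state gives a 37.9 kcal/mol barrier at ωB97M-V/def2-TZVP//B3LYP-D3(BJ)/def2-SVP in the gas phase, in free energy (harmonic, 1 M), above the separated molecules. With both changes in place the figure is a 38.6 kcal/mol barrier at ωB97M-V/def2-TZVP//B3LYP-D3(BJ)/def2-SVP in the gas phase, in free energy (low modes after Grimme, 1 M), above the separated molecules.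

Every count so far began at the separated molecules. The reactant end of the path holds the complex of the two partners. From that minimum the calculation finds a 26.9 kcal/mol barrier at ωB97M-V/def2-TZVP//B3LYP-D3(BJ)/def2-SVP in the gas phase, in electronic energy, above the complex of the two partners. The same zero also carries a 30.8 kcal/mol barrier at ωB97M-V/def2-TZVP//B3LYP-D3(BJ)/def2-SVP in the gas phase, in free energy (harmonic, 1 M), above the complex of the two partners.

The step ends in `FC[C@H]1CC=C(C2CC2)CO1`. The step has a -30.6 kcal/mol reaction energy at ωB97M-V/def2-TZVP//B3LYP-D3(BJ)/def2-SVP in the gas phase, in electronic energy, between the separate, relaxed molecules of the two sides. The blind forecast of -28.0 kcal/mol for the reaction energy in electronic energy between the separate, relaxed molecules of the two sides at ωB97M-V/def2-TZVP//B3LYP-D3(BJ)/def2-SVP in the gas phase turned out 2.6 kcal/mol too high. The path has a -27.9 kcal/mol reaction energy at ωB97M-V/def2-TZVP//B3LYP-D3(BJ)/def2-SVP in the gas phase, in electronic energy, between the minima at the two ends of the path. Its counterpart is a -26.2 kcal/mol reaction energy at B3LYP-D3(BJ)/def2-SVP in the gas phase, in electronic energy, between the minima at the two ends of the path.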